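`C[Si](C)(C)[c:9]1c(=O)o[cH:1][cH:4][cH:5]1.[CH:6]#[CH:3]>>C[Si](C)(C)[C@:9]12C(=O)O[C@H:1]([CH:4]=[CH:5]1)[CH:3]=[CH:6]2`

`C[Si](C)(C)[c:9]1c(=O)o[cH:1][cH:4][cH:5]1.FC(F)[C:6]#[CH:3]>>C[Si](C)(C)[C@@:9]12C(=O)O[C@@H:1]([CH:4]=[CH:5]1)[CH:3]=[C:6]2C(F)F`

The pair shown is made of two reactions of a single class: each time, from left to right as drawn, a Diels-Alder reaction of a 2-pyrone with an alkyne.

In both reactions the left-hand side holds the same pyrone, `C[Si](C)(C)[c:9]1[cH:5][cH:4][cH:1]oc1=O`, a six-membered ring of five carbons and one oxygen. Its trimethylsilyl group stands on C9, the ring carbon bonded to the carbonyl carbon, and C1, bonded to the ring oxygen, closes the chain of ring atoms C9, C5, C4, C1. Beside the pyrone, the hydrogen member has ethyne, `C#C`, and the difluoromethyl member has the alkyne `C#CC(F)F`. The right-hand side is a single bicyclic molecule: `C[Si](C)(C)[C@]12C=C[C@H](C=C1)OC2=O` for the hydrogen member, `C[Si](C)(C)[C@@]12C=C[C@@H](C=C1C(F)F)OC2=O` for the difluoromethyl member.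

The right-hand side of each reaction has two bonds that the left-hand side has not: C9-C6 and C1-C3, which join the two alkyne carbons to the two ends of the chain. No bond breaks as drawn. C9-C5 and C4-C1, double in the pyrone, each drops to a single bond, and C5-C4 rises to a double bond. C6-C3, triple on the left-hand side, is a double bond on the right-hand side. C9 and C1 are bridgeheads there, linked through C5 and C4, through C6 and C3, and through the carbonyl carbon and the ring oxygen.

The one changed group stands on C6: a hydrogen in the hydrogen member, a difluoromethyl group in the difluoromethyl member. On the left-hand side it sits on an end of the triple bond. On the right-hand side it sits on the same atom, which carries the new bond C9-C6 and the double bond C6-C3. On each side, then, the group is on an atom whose bonds change.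

Two reaction energies within 1.0 kcal/mol of each other are too close to call; otherwise the more negative one is named as the lower; both reaction energies are defined alike: the difference between the separate, relaxed molecules of the two sides, with the left-hand side subtracted; the structures of reactants and products were optimised once, at B3LYP-D3(BJ)/def2-SVP, and both levels use them; neither the kind of energy nor the medium changes: each number is an electronic reaction energy in the gas phase.

For the reaction energy at M06-2X/def2-TZVP the calculation returns -32.2 kcal/mol for the hydrogen member and -35.0 kcal/mol for the difluoromethyl member: the difluoromethyl member is lower in reaction energy by 2.8 kcal/mol.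

At ωB97M-V/def2-TZVP the reaction energy of the hydrogen member is -36.4 kcal/mol and that of the difluoromethyl member -39.4 kcal/mol: the difluoromethyl member is lower in reaction energy by 3.0 kcal/mol.

The difference, the difluoromethyl member's reaction energy less the hydrogen member's, is itself a reaction energy: that of a formal exchange, the difluoromethyl member's reaction run forwards and the hydrogen member's run backwards.

As the level changes, the hydrogen member's reaction energy shifts by -4.2 kcal/mol, the difluoromethyl member's by -4.4 kcal/mol: the difference goes from -2.8 kcal/mol to -3.0 kcal/mol, a change of 0.2 kcal/mol.

For 550 counted pairs from 320 reactions of the class, a pair's difference changes by a median of 0.5 kcal/mol, against 4.8 kcal/mol for a reaction energy alone, both as sizes; in eight pairs out of ten the change is 0.8 kcal/mol or less; for the 435 pairs that can be ranked at M06-2X/def2-TZVP, the ranking at ωB97M-V/def2-TZVP is the same in 402, reversed in none and too close to call in 33; the pairs counted for the class include this pair.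

If a further pair from the class is to be judged, carry the difference at M06-2X/def2-TZVP over unchanged; eight times out of ten the difference at ωB97M-V/def2-TZVP lies within 0.8 kcal/mol of that; in 402 of the 435 ranked pairs the lower member stays the same; single reaction energies are shifted at least twice as much, 4.8 kcal/mol against 0.5 kcal/mol in the median; the accuracy of either level is not what these counts test.

The rule, applied to this pair, misses by 0.2 kcal/mol, within the 0.8 kcal/mol allowed; and the difluoromethyl member keeps the lower reaction energy from M06-2X/def2-TZVP to ωB97M-V/def2-TZVP.

How often such an estimate holds was counted on some computed cases of the class; for further cases it may hold less often.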